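Look at the reactant `C[N:4]([CH2:3][OH:7])[CH2:8]C` and see what hangs on the reacting atoms. N4 is a tertiary amine nitrogen. It bears a methyl group, the methylene C3 and the methylene C8. C3 bears the hydroxyl oxygen O7, and C8 bears a methyl group, which makes it the inner carbon of an ethyl group. The products are `C[N:4]=[CH2:3]` and `C[CH2:8][OH:7]`.

Which bonds have to change? Set the two sides next to each other. C8-N4 breaks and C3-O7 breaks. C8-O7 forms, which hands the ethyl group to the oxygen. C3-N4 rises to a double bond. The four atoms C3, N4, C8 and O7 make a ring of four at the saddle point, and the hydrogen on O7 stays where it is.

What would one expect from the drawings alone? The forecaster reasoned that moving a saturated carbon across a four-membered ring should be costly. It reasoned that O7 would have to approach C8 from the side that N4 leaves, and it judged that a poor arrangement for substitution at carbon. On the two breaking bonds, the forecaster argued that the lone pair on N4 could push toward C3 as O7 departs, so that losing O7 from C3 should be the easier motion. The forecaster thought that the ethyl carbon would have no comparable help, so that its release from N4 should come later. It therefore expected both breaking bonds to be stretched at the saddle point, with the bond from C3 to O7 expected to be the more advanced of the two.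

Now to the saddle point itself. How long are the three bonds there? The calculation gives 2.04 Å for C8-O7 and 2.42 Å for C8-N4 and 1.59 Å for C3-O7 at the transition state. On the bond from the ethyl carbon to nitrogen: the forecast of 2.05 Å for C8-N4 came out 0.37 Å too short. On the bond from C3 to oxygen: the forecast of 2.10 Å for C3-O7 came out 0.51 Å too long.

Lengths of unlike bonds are awkward to set against each other, and bond orders help here. A word on definitions: bond orders are Wiberg bond orders in the IAO basis and charges are IAO charges, at B3LYP-D3(BJ)/def2-SVP on the data set's geometries. How far has each bond come? By this count C8-N4 has made 63% of its change in bond order at the transition state, and C3-O7 has made 27% of its change in bond order. For the new bond, C8-O7 has made 40% of its change in bond order. On the two breaking bonds: the blind forecast that C3-O7 would be further along than C8-N4 at the transition state does not hold: C8-N4 is further along than C3-O7 at the transition state. The bond orders say as much, because the bond order of C3-O7 at the transition state, 0.69, is larger than that of C8-N4, 0.38. What of the bond that becomes double? The calculation shows C3-N4 with a bond order of 1.30 at the transition state. Where does the negative charge sit in the ring? The calculation puts it on the two heteroatoms, with O7 with a charge of -0.50 e and N4 with a charge of -0.44 e. For the ring as a whole, the three forming and breaking bonds have made 43% of their change in bond order on average, and the saddle point is central.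

Only now the energies, and you need the convention for them: energies are given in electronic energy at B3LYP-D3/TZVP in the gas phase, unless something else is named, and a barrier is counted from the reactant as the data set optimised it on its own. The RGD1 data set gives the energies, at B3LYP-D3/TZVP; ours, on the set's geometries, are the bond orders and charges, at B3LYP-D3(BJ)/def2-SVP; the set assigned the saddle point to this reaction with a trained classifier, and it reports no path followed from it at a DFT level. How high is the climb? The calculation gives an 87.4 kcal/mol barrier in electronic energy at B3LYP-D3/TZVP in the gas phase (above the reactant as the data set optimised it on its own). On that height: the blind forecast of 52.0 kcal/mol for the barrier in electronic energy at B3LYP-D3/TZVP in the gas phase (above the reactant as the data set optimised it on its own) came out 35.4 kcal/mol too low. How do the two sides compare? The calculation gives a reaction energy in electronic energy at B3LYP-D3/TZVP in the gas phase (between the molecules of the two sides, each as the data set optimised it on its own) that comes to 15.3 kcal/mol. For the way back, from imine and alcohol to the amino alcohol, the calculation gives a 72.1 kcal/mol reverse barrier in electronic energy at B3LYP-D3/TZVP in the gas phase (above the separate products, each as the data set optimised it on its own).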